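What happens to the ring in `O=[S@:4]1[CH2:2][C:6](c2ccc(Br)cc2)=[CH:7][CH2:1][O:3]1>>O=[S:4]=[O:3].Brc1ccc([C:6](=[CH2:2])[CH:7]=[CH2:1])cc1`, and how high is the barrier?

Let us stay at the reactant end for a while and read the structure with care, because everything else grows out of it. The reactant is `O=[S@:4]1[CH2:2][C:6](c2ccc(Br)cc2)=[CH:7][CH2:1][O:3]1`. Walk around its ring atom by atom: from S4 to C2, on to C6 and C7, then to C1 and O3, and back to S4, six atoms in all. S4 carries a second oxygen outside the ring, besides its ring bonds to C2 and O3. C6 and C7 share the double bond of the ring, and C6 also bears the bromophenyl group. C2 and C1 are both methylene carbons.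

Now look across the arrow. Two molecules stand there, `O=[S:4]=[O:3]` and the diene `[CH2:1]=[CH:7][C:6](=[CH2:2])c1ccc(Br)cc1`. S4 has kept both of its oxygens, and the four carbons C2, C6, C7 and C1 stay joined as one chain.

The step drawn here, read from left to right, is a retro-hetero-Diels-Alder loss of sulfur dioxide from a sultine to a diene.

Comparing the two sides, you can work out the bond changes yourself. C2-S4 breaks, and C1-O3 breaks. C2-C6 rises to a double bond, and C7-C1 rises to a double bond. O3-S4 rises to a double bond as well, and C6-C7 drops to a single bond.

We need two conventions for the numbers. The level is B3LYP-D3(BJ)/def2-SVP in the gas phase and the energies are given in electronic energy, unless something else is named; a barrier is counted from the minimum at the reactant end of the path. Also, by bond order is meant the Wiberg bond order in the IAO basis, by charge the IAO charge. The path has a single stage.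

Let us watch the two breaking bonds, C2-S4 and C1-O3. How long are they along the way, and where does the energy stand?

49% into the stretch of the path in which the bonds change, the electronic energy at B3LYP-D3(BJ)/def2-SVP in the gas phase stands at 18.6 kcal/mol above the minimum at the reactant end of the path; C2-S4 is 2.18 Å long (bond order 0.49), C1-O3 is 1.96 Å long (0.42).

Where does the transition state lie?

The transition state comes at 53% of the stretch of the path in which the bonds change, and judged by how far the bond changes have come, the transition state is central.

How high is it?

The calculation gives a barrier of 18.8 kcal/mol in electronic energy above the minimum at the reactant end of the path at B3LYP-D3(BJ)/def2-SVP in the gas phase. Beside it stands a barrier of 23.2 kcal/mol in electronic energy above the minimum at the reactant end of the path at ωB97M-V/def2-TZVP//B3LYP-D3(BJ)/def2-SVP in the gas phase.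

Then look once more at C2-S4 and C1-O3.

96% into the stretch of the path in which the bonds change, the electronic energy at B3LYP-D3(BJ)/def2-SVP in the gas phase stands at 11.4 kcal/mol above the minimum at the reactant end of the path; C2-S4 is 2.61 Å long (bond order 0.14), C1-O3 is 2.56 Å long (0.06). For the step as a whole, the calculation finds a 9.5 kcal/mol reaction energy in electronic energy between the minima at the two ends of the path at B3LYP-D3(BJ)/def2-SVP in the gas phase.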